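`COC[C@H:7](C)[C:3](=O)[N:1]=[N+:2]=[N-:5]>>COC[C@H:7](C)[N:1]=[C:3]=O.[N:2]#[N:5]`

`C[Si](C)(C)O[C@H:7](C)[C:3](=O)[N:1]=[N+:2]=[N-:5]>>C[Si](C)(C)O[C@H:7](C)[N:1]=[C:3]=O.[N:2]#[N:5]`

As drawn, from left to right, either reaction is a Curtius rearrangement.

One thing differs between the two structures: the group on C7. In the methoxymethyl member, C7 bears a methoxymethyl group, linked through its methylene carbon. In the trimethylsiloxy member, C7 bears a trimethylsiloxy group, linked through its oxygen. The rest of what C7 carries is common to both: one hydrogen, one methyl group and C3. Keep the skeleton straight: each reactant is an acyl azide, with C3 as the carbonyl carbon, bonded to N1 of the azide chain N1, N2, N5. The bond changes are identical in the two reactions: C7-N1 forms, C7-C3 breaks and N1-N2 breaks. The changed group sits directly on C7, an atom that gains one bond and loses another, and it stays on C7 in the product. Each reaction gives two products. One is an isocyanate, where N1 carries C7 and C3-N1 has risen to a double bond, with C3 still holding its oxygen. The other is dinitrogen, made of N2 and N5, where N2-N5 has risen from a double to a triple bond.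

The energies at both levels rest on the geometries optimised at B3LYP-D3(BJ)/def2-SVP; for either member a barrier is the height above the reactant at its lowest located minimum; every barrier below is an electronic energy in the gas phase; no lower barrier is named where the two lie within 1.0 kcal/mol.

For the methoxymethyl member the barrier at M06-2X/def2-TZVP is 31.5 kcal/mol, for the trimethylsiloxy member it is 30.1 kcal/mol: the trimethylsiloxy member has the lower barrier, by 1.4 kcal/mol.

At ωB97M-V/def2-TZVP the barrier is 27.9 kcal/mol for the methoxymethyl member and 26.7 kcal/mol for the trimethylsiloxy member: the trimethylsiloxy member has the lower barrier, by 1.2 kcal/mol.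

The change from M06-2X/def2-TZVP to ωB97M-V/def2-TZVP moves the methoxymethyl member's barrier by -3.6 kcal/mol and the trimethylsiloxy member's by -3.4 kcal/mol; the gap, the trimethylsiloxy member's barrier less the methoxymethyl member's, goes from -1.4 kcal/mol to -1.2 kcal/mol: a move of 0.2 kcal/mol.

Across 238 counted pairs of 183 reactions in this class, a barrier's move has a median size of 3.9 kcal/mol, a gap's move one of 0.1 kcal/mol, and eight of ten gaps move by no more than 0.4 kcal/mol; taken over the 87 pairs whose gap is called at M06-2X/def2-TZVP: the same order at ωB97M-V/def2-TZVP in 78, the other order in none, too close to call in 9; this pair is one of those counted.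

For a further pair of this class, the estimate of the gap at ωB97M-V/def2-TZVP is the gap at M06-2X/def2-TZVP, to within 0.4 kcal/mol in eight cases of ten; a single barrier is another matter: its median move, 3.9 kcal/mol, is at least twice the gap's, 0.1 kcal/mol; what is counted is what the change of level does to a pair's gap, not the error of either level.

With 0.2 kcal/mol, the move of this pair's gap lies within the allowance of 0.4 kcal/mol; the order of the two holds, with the trimethylsiloxy member the lower at M06-2X/def2-TZVP as at ωB97M-V/def2-TZVP.

How often such an estimate holds was counted on some computed cases of the class; for further cases it may hold less often.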